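`COc1ccccc1[C@@H:4]1[CH:2]=[CH:8][CH2:9][S:1]1(=O)=O`

Both reactants are five-membered cyclic sulfones with one double bond in the ring. The sulfonyl sulfur S1 is bonded to C4 and C9, and the ring double bond joins C2 and C8. C9 is a methylene carbon. C4 carries the one group that differs: a 2-methoxyphenyl ring in `COc1ccccc1[C@@H:4]1[CH:2]=[CH:8][CH2:9][S:1]1(=O)=O` and a tert-butoxy group in `CC(C)(C)O[C@@H:4]1[CH:2]=[CH:8][CH2:9][S:1]1(=O)=O`. In the reaction sulfur dioxide leaves: C4-S1 and C9-S1 break, C4-C2 and C8-C9 rise to double bonds, and C2-C8 drops to a single bond, which leaves a diene. The varied group thus sits on an atom that loses a bond.

The forecaster reasoned that a p-orbital would develop on C4 as C4-S1 lengthened. The aryl ring should overlap with that orbital, and it should also give a conjugated diene in the product. The forecaster judged that the oxygen of the tert-butoxy group would also stabilize C4. It reasoned that the oxygen lone pair would stabilize the reactant through the carbon-sulfur antibonding orbital, and that it would be a weaker partner than an aryl ring at the transition state. The forecaster concluded that the 2-methoxyphenyl member would have the lower barrier, and it guessed a value for the gap.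

Barriers are counted from the reactant at its lowest located minimum; unless something else is named they are given in electronic energy, in the gas phase, at ωB97M-V/def2-TZVP//B3LYP-D3(BJ)/def2-SVP. The blind forecast that the 2-methoxyphenyl member would have the lower barrier does not hold: the barrier in electronic energy above the reactant at its lowest located minimum at ωB97M-V/def2-TZVP//B3LYP-D3(BJ)/def2-SVP in the gas phase for the tert-butoxy member, 23.1 kcal/mol, is lower than that for the 2-methoxyphenyl member, 29.4 kcal/mol. On the size of the gap, the blind forecast of 2.5 kcal/mol for the gap by which the 2-methoxyphenyl member would lie below the other, both barriers taken in electronic energy above the reactant at its lowest located minimum at ωB97M-V/def2-TZVP//B3LYP-D3(BJ)/def2-SVP in the gas phase, came out 8.8 kcal/mol too large. Read from one member to the other, the barrier in electronic energy above the reactant at its lowest located minimum at ωB97M-V/def2-TZVP//B3LYP-D3(BJ)/def2-SVP in the gas phase of the tert-butoxy member lies 6.3 kcal/mol below that of the 2-methoxyphenyl member.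

The group stands on C4. The bonds to ask about are C4-S1 and then C9-S1. For the progress of these bonds, by bond order is meant the Wiberg bond order in the IAO basis, at B3LYP-D3(BJ)/def2-SVP. In the calculation, at the transition state of the 2-methoxyphenyl member, C4-S1 is further along than C9-S1, and at the transition state of the tert-butoxy member, C4-S1 is further along than C9-S1. Along the path, the transition state is central in both members. The two members are about the same in the mean share of their change in bond order that the two breaking bonds have made, the share of its change in bond order that C4-S1 has made, the share of its change in bond order that C9-S1 has made and the synchronicity, all at the transition state. Turning to where the step ends, the reaction energy in electronic energy between the separate, relaxed molecules of the two sides at ωB97M-V/def2-TZVP//B3LYP-D3(BJ)/def2-SVP in the gas phase for the 2-methoxyphenyl member, 15.6 kcal/mol, is higher than that for the tert-butoxy member, 12.0 kcal/mol. A final look goes back to the barriers: the barrier in electronic energy above the reactant at its lowest located minimum at B3LYP-D3(BJ)/def2-SVP in the gas phase for the 2-methoxyphenyl member, 16.0 kcal/mol, is higher than that for the tert-butoxy member, 10.7 kcal/mol.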